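Look at the reaction on the board, everyone: `[BH3-:2][NH3+:3].C[C:1](C)=[N:9]c1cccc(C#N)c1>>[BH2:2][NH2:3].C[CH:1](C)[NH:9]c1cccc(C#N)c1`. H3-N9 forms, H2-C1 forms, H3-N3 breaks, B2-H2 breaks: two bonds form and two break.

Where do those labels sit? B2 and N3 are the two heavy atoms of ammonia-borane, joined to each other, with three hydrogens on each. H2 is one of the three on B2, and H3 is one of the three on N3. As drawn, B2 carries a formal minus charge and N3 a formal plus charge.

The other partner is an imine. C1 carries two methyl groups and a double bond to N9, and N9 carries a benzene ring. That ring bears a cyano group meta to N9, and no atom of the ring or of the cyano group is labelled.

Which hydrogen ends up where? Read the right-hand side of the arrow. H2 has left B2 and stands on C1, and H3 has left N3 and stands on N9. You can see that the two hydrogens end on the two atoms of the same double bond, and C1-N9 drops to a single bond.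

What do you count around each atom now? C1 had three neighbours and now has four: two methyl carbons, N9 and H2. N9 had two neighbours and now has three: C1, a ring carbon and H3.

And the boron partner? B2 and N3 each keep two hydrogens, and the drawing of this product, aminoborane, shows neither formal charge. The imine has become a secondary amine, with the ring and the cyano group as drawn on the left.

All of this happens in one step, from the two reactants to the two products. How high is that step?

No structure was relaxed in a solvent: each number there rests on single points at the gas-phase geometries and is set against the gas phase; energies are electronic, at B3LYP-D3(BJ)/def2-SVP, the barrier counted from the complex of the two partners; 0.5 kcal/mol or less counts as about the same. For the transfer of H3 and H2, the calculation finds a barrier of 18.9 kcal/mol in the gas phase. In acetonitrile the conductor-like model raises the barrier by 4.6 kcal/mol and SMD raises it by 5.8 kcal/mol. In toluene the conductor-like model raises the barrier by 2.6 kcal/mol and SMD raises it by 3.0 kcal/mol. In the conductor-like model the barrier comes out 2.0 kcal/mol higher in acetonitrile than in toluene. Charges are IAO charges. The named atoms are C1 and N9 of the imine, B2 and N3 of ammonia-borane, and the hydrogens H3 and H2: H3-N3 breaks, B2-H2 breaks, H3-N9 forms, H2-C1 forms, and C1-N9 drops to a single bond. The named atoms bear about as much charge, whatever its sign, at the transition state as at the reactant end of the path. Take 100 steps computed alike whose named atoms bear about as much charge, signs aside, at the transition state: acetonitrile in the conductor-like model lowers the barrier in 46 of them, leaves it about the same in 36 and raises it in 18; this step is among the 18 with the higher barrier; in SMD acetonitrile raises this step's barrier.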